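Read from the drawing, the step `[H]/N=[C:4](C)\[C:1](O)=[C:3](\N)[O:8]C>>[H]/N=[C:4](/C)[O:8]C.N[C:3]#[C:1]O` starts from one open-chain molecule, with a carbon-carbon double bond between C1 and C3 and an imine carbon, C4, attached to C1, and ends in two molecules, `[H]/N=[C:4](/C)[O:8]C` and `N[C:3]#[C:1]O`. The steps classed with this one are steps that start from one molecule, taken from a public data set and computed anew; they share one pattern of bonds with it: a carbon-oxygen bond forms, a carbon-carbon bond breaks, a carbon-oxygen bond breaks and a carbon-carbon double bond becomes a triple bond. The sorting looks at the changing bonds and at which of them share an atom, at nothing beyond in the molecule; the members hold up to 10 non-hydrogen atoms. At C1 sit a hydroxyl group and the bond to C4. C3 carries an amino group and a methoxy group, bonded through O8. C4 bears a methyl group and a doubly bonded nitrogen, which carries one hydrogen. Along the chain from O8 through C3 and C1 to C4, the two end atoms stand three bonds apart. The reactant and both products are drawn without formal charges, and the reactant holds no ring as drawn. C4-O8 forms, which joins the two ends of that chain. C1-C4 breaks, C3-O8 breaks, and C3-C1 rises to a triple bond. Each of these four atoms stands in two of the four changing bonds, and at the saddle point the reacting atoms form a ring of four atoms. In one product, C4 bears O8 in place of C1. In the other, the new triple bond joins C3, with its amino group, to C1, with its hydroxyl group. Both barriers count from the minimum at the reactant end of the path, at B3LYP-D3(BJ)/def2-SVP, with geometries and harmonic frequencies of that level, as an ideal gas at 298.15 K and 1 atm; in this class one molecule passes through the saddle point. The Gibbs free energy of activation is the electronic barrier plus the changes in zero-point energy and thermal enthalpy, plus the entropy term, which is minus the temperature times the change in entropy. For this step the calculation gives 78.3 kcal/mol in electronic energy and 75.5 kcal/mol in free energy: its correction is -2.8 kcal/mol. Four in five of 78 counted steps of the class show a correction from -4.5 kcal/mol to -2.0 kcal/mol, median -3.0 kcal/mol; this step's correction lies inside that range. With only the electronic barrier of a further step in hand: take off 3.0 kcal/mol, keep 1.5 kcal/mol as margin; at least four of five counted steps lay inside. Applied here the rule yields 75.3 kcal/mol, the calculation 75.5 kcal/mol; that leaves 0.2 kcal/mol, which is inside the margin.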